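Which bonds change in the step `C/[CH:1]=[CH:3]/N.C[CH:7](C)[CH:9]=O>>C[CH:1]([CH:9]=O)[CH:3](N)[CH:7](C)C`, and what barrier does the calculation give for it?

The ring in which the bonds change is the ring of the four reacting atoms at the saddle point: C1, C3, C7 and C9. The steps of one class all share one pattern of changing bonds between the same elements; in this step two carbon-carbon bonds form, a carbon-carbon bond breaks and a carbon-carbon double bond becomes a single bond; the members are steps that start from two molecules, taken from a public data set and computed anew. For the class it counts which bonds change and which of them share an atom, nothing else in the molecules; no member has more than 10 non-hydrogen atoms.

One reactant is an alkene with an amino group, a chain of three carbons and a nitrogen. C1 and C3 share the double bond, drawn trans. C1 bears a methyl group and one hydrogen, and C3 bears the amino group and one hydrogen. The other reactant is an aldehyde. Its carbonyl carbon C9 bears the oxygen and one hydrogen and is joined by a single bond to C7, which bears two methyl groups and one hydrogen. C7-C9 breaks. C7-C3 forms, joining the carbon with the two methyl groups to the carbon with the amino group. C9-C1 forms, joining the carbonyl carbon to the carbon with the methyl group. C3-C1 drops to a single bond. The product is an open chain: C1 now bears the formyl group beside its methyl group and hydrogen, and C3 bears the isopropyl group beside its amino group and hydrogen.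

In this class two molecules meet at the saddle point; its barriers here are measured from the separated molecules, at B3LYP-D3(BJ)/def2-SVP, gas phase, on that level's own geometries and harmonic frequencies. Zero-point energy is what a molecule's vibrations keep at absolute zero; a barrier takes in its change from starting point to saddle point. This step's barrier is 49.4 kcal/mol in electronic energy and 50.8 kcal/mol with zero-point energy: a correction of +1.4 kcal/mol. Counted over 186 of the class's steps, the correction has a median of +0.9 kcal/mol; the middle four fifths reach from +0.1 kcal/mol to +1.5 kcal/mol; the step told here lies inside that range. With only the electronic barrier of a further step in hand: add 0.9 kcal/mol, keep 0.8 kcal/mol as margin; at least four of five counted steps lay inside. Here: 49.4 kcal/mol plus 0.9 kcal/mol makes 50.3 kcal/mol, against 50.8 kcal/mol computed: 0.5 kcal/mol apart, inside the margin.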